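How high is the barrier for this step, and how far does the number differ from one level of theory to another?

Begin with the ring of atoms in which the bonds change: at the saddle point of `CC(=O)[C:4]([CH:6]=[CH2:8])=[CH2:7].c1coc(C[CH:2]=[O:3])c1>>CC(=O)[C:4]1=[CH:6][CH2:8][C@H:2](Cc2ccco2)[O:3][CH2:7]1`, the reacting atoms form a ring of six atoms, C8, C6, C4, C7, O3 and C2, and the transition state is endo.

As drawn, from left to right, this step is a hetero-Diels-Alder reaction of a diene with a heterodienophile.

Now look at the two molecules. In `[CH2:8]=[CH:6][C:4](=[CH2:7])C(C)=O`, C4 carries the acetyl group, is double-bonded to C7 and single-bonded to C6, and C6 is double-bonded to C8. In `[O:3]=[CH:2]Cc1ccco1`, C2 and O3 are the carbon and oxygen of the aldehyde group, and a methylene group links C2 to the furan ring. Two bonds form: C8-C2 and C7-O3 are the new bonds. C2-O3 drops to a single bond, C4-C7 drops to a single bond, C8-C6 drops to a single bond, and C6-C4 rises to a double bond. So the two molecules close into the ring of `CC(=O)[C:4]1=[CH:6][CH2:8][C@H:2](Cc2ccco2)[O:3][CH2:7]1`, with the acetyl group on C4 and the furan ring on its methylene group at C2.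

The saddle point and the minima on both sides were optimised at B3LYP-D3(BJ)/def2-SVP, and every other level here is a single point on those geometries. So what does it cost to reach that saddle point? What reaction energy goes with it? And how far does each number differ at the other levels?

Energies are given in electronic energy at B3LYP-D3(BJ)/def2-SVP in the gas phase and a barrier is counted from the separated molecules, unless something else is named. The calculation gives a barrier of 11.4 kcal/mol at B3LYP-D3(BJ)/def2-SVP in the gas phase, in electronic energy, above the separated molecules. The step carries a -32.2 kcal/mol reaction energy at B3LYP-D3(BJ)/def2-SVP in the gas phase, in electronic energy, between the separate, relaxed molecules of the two sides. These two numbers are the reference for each shift from here on.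

Take the same functional with another basis set. Here the step has a barrier of 15.4 kcal/mol at B3LYP-D3(BJ)/def2-TZVP//B3LYP-D3(BJ)/def2-SVP in the gas phase, in electronic energy, above the separated molecules. Beside it stands a -26.5 kcal/mol reaction energy at B3LYP-D3(BJ)/def2-TZVP//B3LYP-D3(BJ)/def2-SVP in the gas phase, in electronic energy, between the separate, relaxed molecules of the two sides. And how far is that barrier from the one at the geometry's own level? In electronic energy in the gas phase, the change from B3LYP-D3(BJ)/def2-SVP to B3LYP-D3(BJ)/def2-TZVP//B3LYP-D3(BJ)/def2-SVP raises the barrier, counted from the separated molecules, by 4.0 kcal/mol.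

Now the level whose name carries no dispersion term and whose basis set belongs to another family. The step there has a barrier of 22.6 kcal/mol at B3LYP/6-31G(d)//B3LYP-D3(BJ)/def2-SVP in the gas phase, in electronic energy, above the separated molecules. With it comes a -25.8 kcal/mol reaction energy at B3LYP/6-31G(d)//B3LYP-D3(BJ)/def2-SVP in the gas phase, in electronic energy, between the separate, relaxed molecules of the two sides. In electronic energy in the gas phase, the change from B3LYP-D3(BJ)/def2-SVP to B3LYP/6-31G(d)//B3LYP-D3(BJ)/def2-SVP raises the barrier, counted from the separated molecules, by 11.2 kcal/mol.

Next, a second functional on the original basis set. The same saddle point now shows a barrier of 9.9 kcal/mol at PBE0-D3(BJ)/def2-SVP//B3LYP-D3(BJ)/def2-SVP in the gas phase, in electronic energy, above the separated molecules. The two sides are separated by a -41.0 kcal/mol reaction energy at PBE0-D3(BJ)/def2-SVP//B3LYP-D3(BJ)/def2-SVP in the gas phase, in electronic energy, between the separate, relaxed molecules of the two sides. In electronic energy in the gas phase, the change from B3LYP-D3(BJ)/def2-SVP to PBE0-D3(BJ)/def2-SVP//B3LYP-D3(BJ)/def2-SVP lowers the barrier, counted from the separated molecules, by 1.5 kcal/mol.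

A third functional comes with the basis set of the first single point. What barrier appears there? The answer is a barrier of 17.6 kcal/mol at M06-2X/def2-TZVP//B3LYP-D3(BJ)/def2-SVP in the gas phase, in electronic energy, above the separated molecules. Alongside it stands a -33.6 kcal/mol reaction energy at M06-2X/def2-TZVP//B3LYP-D3(BJ)/def2-SVP in the gas phase, in electronic energy, between the separate, relaxed molecules of the two sides. In electronic energy in the gas phase, the change from B3LYP-D3(BJ)/def2-SVP to M06-2X/def2-TZVP//B3LYP-D3(BJ)/def2-SVP raises the barrier, counted from the separated molecules, by 6.2 kcal/mol.

One level remains, a fourth functional with a basis set of its own. For the saddle point it has a barrier of 16.6 kcal/mol at ωB97X-D/6-311+G(d,p)//B3LYP-D3(BJ)/def2-SVP in the gas phase, in electronic energy, above the separated molecules. For the two sides it has a -33.7 kcal/mol reaction energy at ωB97X-D/6-311+G(d,p)//B3LYP-D3(BJ)/def2-SVP in the gas phase, in electronic energy, between the separate, relaxed molecules of the two sides. In electronic energy in the gas phase, the change from B3LYP-D3(BJ)/def2-SVP to ωB97X-D/6-311+G(d,p)//B3LYP-D3(BJ)/def2-SVP raises the barrier, counted from the separated molecules, by 5.2 kcal/mol.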